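The forecaster thought of a chain closing on itself on seeing the two structures. The step as drawn is `C/[N:2]=[C:6](\c1ccc(C#N)cc1)[N:5]=[N+:9]=[N-:3]>>C[n:2]1[c:6](-c2ccc(C#N)cc2)[n:5][n:9][n:3]1`. The step drawn here, read from left to right, is an azide-tetrazole ring closure.

What do the drawings themselves show? On the left, C6 carries the para-cyanophenyl ring, the imine nitrogen N2 with its methyl group, and the azide chain N5, N9, N3. That chain ends in N3, which carries a formal negative charge, while N9 carries a formal positive one. On the right, N2, C6, N5, N9 and N3 make up a five-membered ring, with the methyl group on N2 and the aryl ring on C6. Between the two drawings the bond N2-N3 forms. Nothing breaks.

What barrier should a reader look for? The forecaster mistook N3 for the nucleophilic end, which in an azide is the substituted nitrogen, here N5. It expected N2 to close the ring with its in-plane lone pair while the double bonds of the chain shifted into the ring. The forecaster thought the methyl group already lay where no imine isomerization would be needed. The azide would need to turn toward N2, and the forecaster reasoned that the lowest minimum might be the opposite rotamer. That rotamer should add to a climb counted from the lowest minimum. The forecaster argued that the cyano-bearing aryl group should stiffen the imine and raise the barrier slightly. The forecaster judged closures of this type to be facile, driven by the gain of the new ring. The forecaster concluded with a single figure for the barrier.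

How should the saddle point look? The forecaster pictured the new bond there as long, beyond the finished ring bond yet inside van der Waals contact. It reasoned that the azide would already be bending. The forecaster expected the shift of the pi electrons to be partly done and the new sigma bond to be unfinished. The forecaster concluded that the transition state would be central.

What separates the two ends of the step in energy? Energies are given in electronic energy at ωB97M-V/def2-TZVP//B3LYP-D3(BJ)/def2-SVP in the gas phase, unless something else is named, and a barrier is counted from the reactant at its lowest located minimum. For the whole step the calculation arrives at a -22.9 kcal/mol reaction energy in electronic energy between the separate, relaxed molecules of the two sides at ωB97M-V/def2-TZVP//B3LYP-D3(BJ)/def2-SVP in the gas phase.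

How high is the climb itself? Keeping the structures of the saddle point and of the minima on both sides as B3LYP-D3(BJ)/def2-SVP gave them, the barrier in electronic energy above the reactant at its lowest located minimum in the gas phase is 13.2 kcal/mol at B3LYP-D3(BJ)/def2-SVP, 12.2 kcal/mol at B3LYP/6-31G(d), 14.3 kcal/mol at ωB97X-D/6-311+G(d,p), 15.3 kcal/mol at ωB97X-D/def2-TZVP and 14.0 kcal/mol at ωB97M-V/def2-TZVP. The blind forecast of 20.0 kcal/mol for the barrier in electronic energy above the reactant at its lowest located minimum at ωB97M-V/def2-TZVP//B3LYP-D3(BJ)/def2-SVP in the gas phase lies 6.0 kcal/mol over the calculated value.

How long is the new bond on its way to closing? The finished ring carries an N2-N3 distance of 1.35 Å at the product end of the path. The saddle point, which has a single imaginary frequency of 283i cm-1, carries an N2-N3 distance of 2.19 Å at the transition state. The forecast of 2.02 Å for N2-N3 is 0.17 Å shorter than the calculated value.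

That leaves the look of the saddle point. Charges are IAO charges and bond orders are Wiberg bond orders in the IAO basis, at B3LYP-D3(BJ)/def2-SVP. The optimised structure has N2-N3 with a bond order of 0.32 at the transition state beside N9-N3 with a bond order of 2.21. At C6 it shows C6-N5 with a bond order of 1.09 and N2-C6 with a bond order of 1.74. N2-N3 stands at 23% of its change in bond order. Along the path the bonds change in one stage. The blind forecast that the transition state would be central does not hold: the saddle point is early.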